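In `C[c:11]1[n:7][cH:5][cH:1][n:10][n:6]1.CS[C:9](C)=[CH2:3]>>CS[C@@:9]1(C)[C@@H:1]2[CH:5]=[N:7][C@@:11](C)([N:6]=[N:10]2)[CH2:3]1`, the bonds to be made are C11-C3 and C1-C9, the bond given up is the double bond C3-C9, which drops to a single bond, and no atom leaves. The step drawn here, read from left to right, is a Diels-Alder reaction of an azine with an alkene. The azine is a methyltriazine, a six-membered ring of three carbon and three nitrogen atoms with one methyl group. Its ring runs C11, N7, C5, C1, N10, N6; C11 bears the methyl group and lies between two nitrogen atoms, N6 and N7, while C5 and C1 each bear one hydrogen. The alkene carries a methyl group and a methylthio group at C9, and C3 is its methylene end. The new bonds join that methylene end to C11 and the substituted alkene carbon C9 to C1. The product is bicyclic: C11 and C1 are its bridgeheads, and the bridges between them are C3-C9, N6-N10 and N7-C5. N6-N10 and N7-C5 each rise to a double bond, and C11-N6, C11-N7, N10-C1 and C5-C1 each drop to a single bond. C9 now carries its methyl and methylthio groups, C3 and C1; C11 carries its methyl group, N6, N7 and C3.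

One set of geometries, optimised at B3LYP-D3(BJ)/def2-SVP, serves both levels; by reaction energy is meant the difference between the separate, relaxed molecules of the two sides; the energies are electronic, in the gas phase. The reaction energy of this step is -10.1 kcal/mol at B3LYP-D3(BJ)/def2-SVP, -3.7 kcal/mol at B3LYP-D3(BJ)/def2-TZVP; the shift is +6.4 kcal/mol. Within the class, over 586 counted steps, the median shift is +6.0 kcal/mol and eight of ten fall between +5.1 kcal/mol and +7.5 kcal/mol; among those counted, this step lies inside that span. Given a further step of the class, its reaction energy at B3LYP-D3(BJ)/def2-SVP plus 6.0 kcal/mol stands for the one at B3LYP-D3(BJ)/def2-TZVP, give or take 1.5 kcal/mol, as far as that span reaches from the median; what the margin covers is the shift's spread among the counted steps, not the error of either level. Applied to this step, the rule turns -10.1 kcal/mol into -4.1 kcal/mol (plus 6.0 kcal/mol); the calculation at B3LYP-D3(BJ)/def2-TZVP has -3.7 kcal/mol; the difference, 0.4 kcal/mol, is inside the margin. On the same geometries the more reliable ωB97M-V/def2-TZVP gives this step a reaction energy of -13.8 kcal/mol.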